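Two bonds are at stake in `COCCC[S@@H+:3][SiH2-:8]>>COCCC[S:3][SiH3:8]`: S3-H3 breaks and Si8-H3 forms. H3 moves between two atoms that are joined on both sides of the arrow as drawn, S3 and Si8. A chain of three carbons runs from S3 to an oxygen that carries a methyl group, and this chain is drawn alike on both sides.

What do the two structures show at the reacting atoms? On the left, S3 bears a formal positive charge and H3, and Si8 bears a formal negative charge and two hydrogens. On the right, both formal charges are gone. S3 holds the chain and Si8, and Si8 holds three hydrogens, the former H3 among them.

The step drawn here, read from left to right, is a shift of a hydrogen from sulfur to silicon in the Lewis adduct of a silylene with a single thiol molecule, the second half of the insertion into the S-H bond, computed in the gas phase.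

Three things stay open. How high is the saddle point between the two structures? What happens to that height when the energy is evaluated anew on the same geometries? And where does the step end?

The height comes next. For all that follows, the level is ωB97M-V/def2-TZVP//B3LYP-D3(BJ)/def2-SVP in the gas phase, the energies are given in electronic energy and a barrier is counted from the reactant at its lowest located minimum, unless something else is named. For the saddle point that carries H3 from S3 to Si8, the calculation arrives at a barrier that comes to 21.9 kcal/mol above the reactant at its lowest located minimum, in electronic energy at ωB97M-V/def2-TZVP//B3LYP-D3(BJ)/def2-SVP in the gas phase.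

Is that one number the whole answer? The optimised structures can stay as they are while the energy alone is worked out again. With the saddle point and the minima on both sides kept as optimised at B3LYP-D3(BJ)/def2-SVP, the barrier in electronic energy above the reactant at its lowest located minimum in the gas phase comes to 18.2 kcal/mol at B3LYP-D3(BJ)/def2-SVP, 20.6 kcal/mol at B3LYP-D3(BJ)/6-31G(d), 20.5 kcal/mol at M06-2X/6-311+G(d,p), 18.8 kcal/mol at PBE0-D3(BJ)/def2-TZVP and 21.9 kcal/mol at ωB97M-V/def2-TZVP. That is five numbers for one saddle point.

How far does each stand from the value on the geometry's own level? The comparisons go one at a time. For the first pair, set against B3LYP-D3(BJ)/def2-SVP, B3LYP-D3(BJ)/6-31G(d)//B3LYP-D3(BJ)/def2-SVP raises the barrier, counted from the reactant at its lowest located minimum, by 2.4 kcal/mol; both barriers are in electronic energy in the gas phase. For the second, set against B3LYP-D3(BJ)/def2-SVP, M06-2X/6-311+G(d,p)//B3LYP-D3(BJ)/def2-SVP raises the barrier, counted from the reactant at its lowest located minimum, by 2.3 kcal/mol; both barriers are in electronic energy in the gas phase. For the third, set against B3LYP-D3(BJ)/def2-SVP, PBE0-D3(BJ)/def2-TZVP//B3LYP-D3(BJ)/def2-SVP moves the barrier, counted from the reactant at its lowest located minimum, by 0.6 kcal/mol: the two values count as about the same; both barriers are in electronic energy in the gas phase.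

Where does the step lead once the former H3 sits on Si8? The structure at the end of the path carries no formal charges.

The step shows a reaction energy that comes to -45.6 kcal/mol between the minima at the two ends of the path, in electronic energy at ωB97M-V/def2-TZVP//B3LYP-D3(BJ)/def2-SVP in the gas phase.

The same minima give a reaction energy that comes to -44.6 kcal/mol between the minima at the two ends of the path, in electronic energy at B3LYP-D3(BJ)/def2-SVP in the gas phase.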